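What the forecaster could see were the two structures, the bonds that change, the level, the medium and what was asked; what it could not see was any number of the calculation. The step as drawn is `c1[cH:10][cH:2][cH:3][c:11]([O:7][CH2:5][CH:1]=[CH2:9])[c:8]1C1OCCO1>>C1=[C:8](C2OCCO2)[C:11](=[O:7])[C@@H:3]([CH2:9][CH:1]=[CH2:5])[CH:2]=[CH:10]1`. The step drawn here, read from left to right, is a Claisen-type [3,3]-sigmatropic rearrangement of an allyl vinyl or allyl aryl ether, sulfide or amine.

On the left stands a benzene ring. Its carbon C11 carries O7, and O7 carries an allyl chain with C5 as its methylene end, C1 as its middle carbon and C9 as its terminal carbon. C1 and C9 share the double bond of the chain. C11 has two ring neighbours: C8, which bears a cyclic acetal, a five-membered ring with two oxygens, and C3, which bears a hydrogen. On the right the ring is a ketone with C11 as its carbonyl carbon and with two carbon-carbon double bonds. C3 now holds a hydrogen and the allyl chain, attached through C9. C3-C9 forms and O7-C5 breaks. C11-O7 rises to a double bond, and so does C5-C1, while C1-C9 drops to a single bond. The atoms O7, C5, C1, C9, C3 and C11 make up the six-atom ring of the transition state, and the shape of that ring is a chair.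

The forecaster judged the step to be demanding. It assumed that the chair arrangement would add no extra penalty to the barrier. The forecaster reasoned that the benzene ring would be given up in forming the ketone, so the product should lie above the reactant in energy. That climb, it argued, should displace the transition state toward the product. The forecaster reasoned that the breaking carbon-oxygen bond should be somewhat more advanced than the forming carbon-carbon bond. It expected O7-C5 to be the shorter of the two distances at the transition state. The forecaster concluded that fairly balanced distances, set against the climb, would leave the transition state central.

Heights need a convention: here the level is B3LYP-D3(BJ)/def2-SVP in the gas phase, energies are told in electronic energy and a barrier is measured from the minimum at the reactant end of the path, save where something else is named. The step as a whole carries a 9.9 kcal/mol reaction energy at B3LYP-D3(BJ)/def2-SVP in the gas phase, in electronic energy, between the minima at the two ends of the path. The climb comes out as a barrier of 31.5 kcal/mol at PBE0-D3(BJ)/def2-TZVP//B3LYP-D3(BJ)/def2-SVP in the gas phase, in electronic energy, above the minimum at the reactant end of the path. A further evaluation gives a barrier of 36.4 kcal/mol at ωB97M-V/def2-TZVP//B3LYP-D3(BJ)/def2-SVP in the gas phase, in electronic energy, above the minimum at the reactant end of the path. A third gives a barrier of 36.4 kcal/mol at ωB97X-D/def2-TZVP//B3LYP-D3(BJ)/def2-SVP in the gas phase, in electronic energy, above the minimum at the reactant end of the path. The figure to set down last is a barrier of 29.5 kcal/mol at B3LYP-D3(BJ)/def2-SVP in the gas phase, in electronic energy, above the minimum at the reactant end of the path. The blind forecast of 33.0 kcal/mol for the barrier in electronic energy above the minimum at the reactant end of the path at B3LYP-D3(BJ)/def2-SVP in the gas phase turned out 3.5 kcal/mol too high.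

Continuum media enter next. Going from the gas phase to the SMD (solvation model based on density) continuum model of acetonitrile at B3LYP-D3(BJ)/def2-SVP, in electronic energy, moves the barrier, counted from the reactant at its lowest located minimum, by 0.0 kcal/mol: the two values count as about the same. Going from the gas phase to the SMD (solvation model based on density) continuum model of toluene at B3LYP-D3(BJ)/def2-SVP, in electronic energy, moves the barrier, counted from the reactant at its lowest located minimum, by 0.1 kcal/mol: the two values count as about the same.

The geometry of the saddle point comes now, and the structure carries a single imaginary frequency of 357i cm-1. C3-C9 makes up 53% of the stretching of the two forming and breaking bonds in the imaginary mode, and O7-C5 makes up 47% of the stretching of the two forming and breaking bonds in the imaginary mode. The new carbon-carbon bond comes with a C3-C9 distance of 1.58 Å at the product end of the path and a C3-C9 distance of 2.22 Å at the transition state. The forecast of 2.25 Å for C3-C9 turned out 0.03 Å too long, which counts as a hit. The carbon-oxygen bond starts from an O7-C5 distance of 1.44 Å at the reactant end of the path and stands at an O7-C5 distance of 2.16 Å at the transition state. The forecast of 1.98 Å for O7-C5 turned out 0.18 Å too short.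

To follow the electrons through the step, note that the charges are IAO charges and the bond orders are of Wiberg's kind, in the IAO basis. The two drawn bonds stand at a bond order of 0.36 for C3-C9 at the transition state and a bond order of 0.27 for O7-C5. The side of the allyl chain and the oxygen shows a bond order of 1.46 for C11-O7, a bond order of 1.52 for C5-C1 and a bond order of 1.43 for C1-C9. The side of the carbon ring shows a bond order of 1.18 for C3-C11, a bond order of 1.16 for C11-C8 and a bond order of 1.27 for C3-C2. The calculation pairs O7 with a charge of -0.38 e at the reactant end of the path with O7 with a charge of -0.46 e at the transition state. It pairs C5 with a charge of -0.04 e at the reactant end of the path with C5 with a charge of -0.15 e at the transition state in the same way.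

How far have the bonds come? C3-C9 has covered 39% of the way to its product bond order, and O7-C5 has covered 71% of the way to its product bond order. Along the path C3-C9 lags behind O7-C5. Along the path the bonds change in one stage. The two bonds show a synchronicity of 0.71 at the transition state. On average the two forming and breaking bonds stand at 55% of their change in bond order at the transition state. As to the position of the saddle point on the path, the blind forecast that the transition state would be central holds: the transition state is central.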